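Note to self on this azide step. Without a single number of the calculation, the forecaster had the structures, the bonds that change, the level, the medium and the question. The drawing is `N#Cc1cccc([N:5]=[N+:4]=[N-:7])c1.C1CC1[C:3]#[CH:9]>>N#Cc1cccc(-[n:5]2[n:4][n:7][cH:9][c:3]2C2CC2)c1`. The step drawn here, read from left to right, is a 1,3-dipolar cycloaddition of an azide to an alkyne. Partner A is `N#Cc1cccc([N:5]=[N+:4]=[N-:7])c1`, which bears N4, N5 and N7, and partner B is `[CH:9]#[C:3]C1CC1`, which bears C3 and C9.

Reading the left side: N5 carries the aryl ring, which has a cyano group at the meta position. N4 is the middle nitrogen and N7 the end nitrogen. C3 carries the cyclopropyl group and C9 carries a hydrogen. On the right, N5-C3 and N7-C9 are the new bonds. The product ring has five members, three nitrogens and two carbons, and the aryl ring and the cyclopropyl group sit on neighbouring ring atoms.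

The forecaster reasoned that the cyano group would pull electron density out of the azide and lower its empty orbital. It reasoned that the cyclopropyl group would be a mild donor, so the main interaction should run from alkyne into azide. The forecaster thought neither group strongly activating, and it expected no special help from them. It reasoned that bringing two molecules together would add an entropy penalty on top of the electronic barrier. It also expected the aryl group on N5 and the cyclopropyl group on C3 to approach one another, which should cost this path something. The forecaster concluded on a single figure for the free-energy barrier.

The forecaster reasoned that C9 would be the more open end, so it expected N7-C9 to be a shorter distance than N5-C3. It thought both distances would still be far from their final values, but it pictured the alkyne bending and the azide losing linearity. The forecaster concluded that the transition state would be central.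

Now the calculation. Here the level is ωB97M-V/def2-TZVP//B3LYP-D3(BJ)/def2-SVP in the gas phase, energies are told in free energy (low modes after Grimme, 1 M) and a barrier is measured from the separated molecules, save where something else is named.

Turning to the orbitals of the separated partners, the gap from the HOMO of partner B to the LUMO of partner A at B3LYP-D3(BJ)/def2-SVP, 4.8 eV, is smaller than the gap from the HOMO of partner A to the LUMO of partner B at B3LYP-D3(BJ)/def2-SVP, 7.9 eV.

How high is the climb? Pull the saddle point apart into its two partners to begin with. The electronic distortion energy of partner B at B3LYP-D3(BJ)/def2-SVP in the gas phase, 7.8 kcal/mol, is smaller than that of partner A, 19.7 kcal/mol. Against that stands an electronic interaction energy of -15.2 kcal/mol between the two distorted partners at the transition state at B3LYP-D3(BJ)/def2-SVP in the gas phase. The path carries a barrier of 12.4 kcal/mol at B3LYP-D3(BJ)/def2-SVP in the gas phase, in electronic energy, above the separated molecules. For the step as a whole the calculation arrives at a barrier of 30.3 kcal/mol at ωB97M-V/def2-TZVP//B3LYP-D3(BJ)/def2-SVP in the gas phase, in free energy (low modes after Grimme, 1 M), above the separated molecules. The blind forecast of 38.0 kcal/mol for the barrier in free energy (low modes after Grimme, 1 M) above the separated molecules at ωB97M-V/def2-TZVP//B3LYP-D3(BJ)/def2-SVP in the gas phase was 7.7 kcal/mol too high. Between the two sides of the reaction comes a reaction energy of -54.0 kcal/mol at ωB97M-V/def2-TZVP//B3LYP-D3(BJ)/def2-SVP in the gas phase, in free energy (low modes after Grimme, 1 M), between the separate, relaxed molecules of the two sides.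

What does the path look like? Along the path the bonds change in one stage. The optimised saddle point has N5-C3 measuring 2.34 Å at the transition state; the forecast of 2.30 Å for N5-C3 was 0.04 Å too short, which counts as a hit. The second forming bond shows N7-C9 measuring 2.06 Å. For this length, the forecast of 2.15 Å for N7-C9 was 0.09 Å too long, which counts as a hit. The product has N5-C3 measuring 1.38 Å at the product end of the path and N7-C9 measuring 1.36 Å.

By bond order is meant the Wiberg bond order in the IAO basis, by charge the IAO charge, at B3LYP-D3(BJ)/def2-SVP. How far have the bonds come? The two forming bonds show N5-C3 with a bond order of 0.21 at the transition state and N7-C9 with a bond order of 0.36. Inside the partners the calculation has C3-C9 with a bond order of 2.49 and N4-N7 with a bond order of 2.09. Charge moves across as well: partner B has given up 0.11 e of charge at the transition state, and partner A has taken up 0.11 e of charge at the transition state. In terms of progress, N5-C3 stands at 17% of its change in bond order at the transition state, and N7-C9 stands at 26% of its change in bond order. On average the two forming bonds stand at 22% of their change in bond order. Along the path N7-C9 changes before N5-C3. The blind forecast that the transition state would be central does not hold: the saddle point is early.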